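What could the forecaster see? It had the drawn structures, the list of bonds that change, the level and the medium, and it had no number from the calculation. In the reactant `C[C@H:9]([CH2:6][N+:5](C)(C)[O-:8])C(F)(F)F`, N5 carries a formal positive charge, two methyl groups and the negatively charged O8, and it is bonded to the methylene carbon C6. C6 is bonded to C9, which bears H9, a methyl group and the trifluoromethyl group. The products are the alkene `[CH2:6]=[C:9](C)C(F)(F)F` and `C[N:5](C)[OH:8]`. H9-O8 forms, H9-C9 breaks, C6-N5 breaks and C9-C6 rises to a double bond.

The forecaster pictured one event in which O8 would take H9 and C6-N5 would break. It reasoned that the trifluoromethyl group on C9 would make H9 more acidic and would ease its transfer to O8. The forecaster judged that this should trim the barrier of simple substrates only slightly, because the need to break a strong carbon-nitrogen bond should weigh heavily. The forecaster expected H9 to stand roughly midway between C9 and O8. It expected H9-C9 to be stretched and C6-N5 to be elongated as well. The forecaster concluded that the transition state would be central, because the hydrogen transfer should be about half done and the carbon-nitrogen bond only partly broken.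

Each of those items can now be tested in turn. What has to be known at the outset is whether a saddle point exists for this change. The optimised structure has a single imaginary frequency of 1178i cm-1. Which bonds carry the motion of that mode? H9-C9 makes up 53% of the stretching of the three forming and breaking bonds in the imaginary mode, H9-O8 makes up 47% of the stretching of the three forming and breaking bonds in the imaginary mode, and C6-N5 makes up 0% of the stretching of the three forming and breaking bonds in the imaginary mode.

What length does the carbon-hydrogen bond have at the saddle point? The computed path has H9-C9 at 1.10 Å at the reactant end of the path and H9-C9 at 1.40 Å at the transition state. The forecast of 1.35 Å for H9-C9 came out 0.05 Å too short, which counts as a hit. The same question goes to the carbon-nitrogen bond, where the calculation finds C6-N5 at 1.52 Å at the reactant end of the path and C6-N5 at 1.93 Å at the transition state. The forecast of 2.05 Å for C6-N5 came out 0.12 Å too long, which counts as a hit. The receiving end of the hydrogen needs a look too, with H9-O8 at 1.21 Å and H9-O8 at 0.97 Å at the product end of the path. One dihedral relates the hydrogen to the nitrogen across the two carbons, and the structure has an angle H9-C9-C6-N5 of 1° at the transition state.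

Next comes the height of the climb, and a height needs a convention: energies are given in electronic energy with zero-point energy at ωB97M-V/def2-TZVP//B3LYP-D3(BJ)/def2-SVP in the gas phase, unless something else is named, and a barrier is counted from the minimum at the reactant end of the path. For this step the calculation gives a barrier of 19.0 kcal/mol in electronic energy with zero-point energy above the minimum at the reactant end of the path at ωB97M-V/def2-TZVP//B3LYP-D3(BJ)/def2-SVP in the gas phase. The blind forecast of 27.0 kcal/mol for the barrier in electronic energy with zero-point energy above the minimum at the reactant end of the path at ωB97M-V/def2-TZVP//B3LYP-D3(BJ)/def2-SVP in the gas phase came out 8.0 kcal/mol too high. The balance between the two ends is the other energy worth asking for, and here the path has a reaction energy in electronic energy with zero-point energy between the minima at the two ends of the path at ωB97M-V/def2-TZVP//B3LYP-D3(BJ)/def2-SVP in the gas phase that comes to 0.3 kcal/mol.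

What remains is the state of each bond at the saddle point, and that needs definitions of its own: the bond orders are of Wiberg's kind, in the IAO basis and the charges are IAO charges, at B3LYP-D3(BJ)/def2-SVP. The computed structure carries H9-O8 with a bond order of 0.47 at the transition state and H9-C9 with a bond order of 0.40. The bond order of C6-N5 at the transition state, 0.51, is larger than that of H9-C9, 0.40. The carbon-carbon bond shows C9-C6 with a bond order of 1.28 at the transition state. What do the charges on the oxygen and the nitrogen do? The oxygen end has O8 with a charge of -0.71 e at the reactant end of the path and O8 with a charge of -0.49 e at the transition state. The nitrogen has N5 with a charge of 0.28 e at the reactant end of the path and N5 with a charge of 0.15 e at the transition state.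

Measured against its own start and finish, how far has each bond come? H9-C9 has made 56% of its change in bond order, H9-O8 has made 54% of its change in bond order, and C6-N5 has made 45% of its change in bond order. At the transition state, H9-C9 and H9-O8 are about equally far along. On average the three forming and breaking bonds stand at 51% of their change in bond order at the transition state, and the calculation assigns the step a synchronicity of 0.93 at the transition state. The blind forecast that the transition state would be central holds: the saddle point is central.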